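`Br[c:6]1[cH:3][cH:5]o[cH:8]1.C[N:9]=[O:7]>>C[N:9]1[C@@H:5]2O[C@@H:8]([C:6](Br)=[CH:3]2)[O:7]1`

`CO[c:6]1[cH:3][cH:5]o[cH:8]1.C[N:9]=[O:7]>>CO[C:6]1=[CH:3][C@H:5]2O[C@@H:8]1[O:7][N:9]2C`

The two reactions shown share their class: either one, taken from left to right as drawn, is a hetero-Diels-Alder reaction of a diene with a heterodienophile.

The one change between the two structures is the group on C6: a bromo group in the bromo member, a methoxy group in the methoxy member. On the left-hand side of each reaction stand two separate molecules, a furan ring carrying that group and nitrosomethane, with its methyl group on N9. On the right-hand side stands one bicyclic molecule. It has two bonds that the left-hand side lacks: C5-N9 and C8-O7. They close a new six-membered ring of C5, N9, O7, C8, C6 and C3, and the furan oxygen now bridges C5 and C8. No bond is gone outright; the drawing shows changes of bond type. C5-C3 drops to a single bond, C6-C8 drops to a single bond, and N9-O7 drops to a single bond, while C3-C6 rises to a double bond. On the left-hand side the changed group sits on C6, an atom of two of those changing bonds, and C6 is bonded directly to C8, one of the two carbons taking a new bond. C5, the other such carbon, lies further off, with C3 between it and C6. On the right-hand side the group sits at one end of the C3-C6 double bond, next to C8, which carries O7.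

In the solvent model no structure is relaxed again: reactants and products stand as optimised in the gas phase; the four reaction energies are electronic energies, computed at B3LYP-D3(BJ)/def2-SVP; both reaction energies are defined alike: the difference between the separate, relaxed molecules of the two sides, with the left-hand side subtracted; which member has the lower, that is the more negative, reaction energy is said only for differences above 1.0 kcal/mol.

In the gas phase the reaction energy of the bromo member is -5.3 kcal/mol and that of the methoxy member -9.2 kcal/mol, so that the methoxy member lies 3.9 kcal/mol lower.

In a conductor-like polarizable continuum model of acetonitrile, -5.3 kcal/mol is computed as the reaction energy of the bromo member, -9.2 kcal/mol as that of the methoxy member: a difference of 3.9 kcal/mol, and the methoxy member lies lower.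

The methoxy member's reaction energy less the bromo member's equals the energy of an exchange on paper, in which the methoxy member's reaction runs forwards and the bromo member's backwards.

The shifts from the gas phase to the conductor-like model of acetonitrile are 0.0 kcal/mol (the bromo member) and 0.0 kcal/mol (the methoxy member): the difference stays at -3.9 kcal/mol, the same to the tenth.

From 470 reactions of this class 479 pairs were formed and counted: a pair's difference changes by a median of 0.6 kcal/mol, against 2.1 kcal/mol for a reaction energy alone, both as sizes; in eight pairs out of ten the change is 1.3 kcal/mol or less; a lower member can be named in the gas phase in 337 pairs: in the conductor-like model of acetonitrile the same member is lower in 318, the other in 1, and the call is too close in 18; this pair was itself counted.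

Given a further pair from this class, carry the difference in the gas phase over unchanged; eight times out of ten the difference in the conductor-like model of acetonitrile lies within 1.3 kcal/mol of that; in 318 of the 337 ranked pairs the lower member stays the same; for a single reaction energy the median shift is 2.1 kcal/mol, two times the difference's 0.6 kcal/mol or more; the 1.3 kcal/mol reflects how the differences scatter, not how accurate the continuum model is.

In this pair the difference is the same to the tenth at both settings, within the rule's 1.3 kcal/mol; the methoxy member stays the lower member, in the gas phase and in the conductor-like model of acetonitrile.

How often such an estimate holds was counted on some computed cases of the class; for further cases it may hold less often.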